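A student asks: when `CCC1=CC=CC1` meets `C=C[N+](=O)[O-]`, which carbon bonds to which, and how high is each barrier?

Let us start with what the drawing tells you. In `CC[C:7]1=[CH:5][CH:3]=[CH:6]C1` the five-membered ring holds a diene that runs from C7 through C5 and C3 to C6. C7 carries the ethyl group, and C6 carries only a hydrogen. In `O=[N+]([O-])[CH:8]=[CH2:4]` the nitro group sits on C8, and C4 is a bare methylene end.

The fork is a question of pairing. Two paths join C7 to C8 and C6 to C4, as in `CC[C:7]1=[CH:5][CH:3]=[CH:6]C1.O=[N+]([O-])[CH:8]=[CH2:4]>>CC[C@@:7]12C[C@@H:6]([CH:3]=[CH:5]1)[CH2:4][C@H:8]2[N+](=O)[O-]`; these are the ortho paths. The other two join C7 to C4 and C6 to C8, as in `CC[C:7]1=[CH:5][CH:3]=[CH:6]C1.O=[N+]([O-])[CH:8]=[CH2:4]>>CC[C@@:7]12C[C@@H:6]([CH:3]=[CH:5]1)[C@@H:8]([N+](=O)[O-])[CH2:4]2`; these are the meta paths. Each pairing comes in an endo and an exo form, four paths in all. In every one the reacting atoms form a ring of six atoms. C5-C3 rises to a double bond, and C7-C5, C3-C6 and C8-C4 drop to single bonds.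

The forecaster reasoned that the ethyl group on C7 would push electron density through the diene and make C6 its richest site. It reasoned that the nitro group would leave C4 as the carbon most in want of electrons. It expected the contact of C6 with C4 to be the strongest bonding interaction, and it expected the meta paths to pay for mismatching those ends. The forecaster thought that an endo nitro group would lower that path relative to exo in both pairings. The forecaster expected that the endo ortho path would have the lowest barrier, that the exo ortho path would come next, and that the endo meta and exo meta paths would come after them in that order.

Unless something else is named, an energy here is an electronic energy at ωB97M-V/def2-TZVP on geometries from B3LYP-D3(BJ)/def2-SVP in the gas phase, and a barrier is counted from the separated molecules. The blind forecast that the barriers would rise in the order the endo ortho path, the exo ortho path, the endo meta path and the exo meta path holds as far as the calculation tells them apart: in rising order of the barrier in electronic energy above the separated molecules at ωB97M-V/def2-TZVP//B3LYP-D3(BJ)/def2-SVP in the gas phase: the endo ortho path, 8.4 kcal/mol; the endo meta path, 9.8 kcal/mol, and the exo ortho path, 9.9 kcal/mol, about the same; the exo meta path, 11.3 kcal/mol.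

Put the two endo paths beside each other: the barrier in electronic energy above the separated molecules at ωB97M-V/def2-TZVP//B3LYP-D3(BJ)/def2-SVP in the gas phase of the endo meta path lies 1.4 kcal/mol above that of the endo ortho path. At ωB97M-V/def2-TZVP, the endo ortho path is favoured over the endo meta path, of the paths computed. Across the series the calculation has a range of 2.9 kcal/mol between the lowest and the highest value of the barrier in electronic energy above the separated molecules at ωB97M-V/def2-TZVP//B3LYP-D3(BJ)/def2-SVP in the gas phase in the series. Now the reaction energies of the four products: in rising order of the reaction energy in electronic energy between the separate, relaxed molecules of the two sides at ωB97M-V/def2-TZVP//B3LYP-D3(BJ)/def2-SVP in the gas phase: the exo ortho path, -34.7 kcal/mol, and the endo ortho path, -34.3 kcal/mol, and the exo meta path, -34.3 kcal/mol, and the endo meta path, -34.1 kcal/mol, about the same.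

What do the saddle points look like? Charges are IAO charges and bond orders are Wiberg bond orders in the IAO basis, at B3LYP-D3(BJ)/def2-SVP. The transition state is early in all four paths.

Start with the ortho pairing. C6-C4 at the transition state of the endo ortho path, 2.08 Å, is shorter than C7-C8, 2.47 Å, and at the transition state of the endo ortho path, C7-C8 is less advanced than C6-C4. C7-C8 at the transition state of the exo ortho path, 2.60 Å, is longer than C6-C4, 2.02 Å, and C6-C4 is further along than C7-C8 at the transition state of the exo ortho path.

In the meta pairing the new bonds are C7-C4 and C6-C8. C6-C8 at the transition state of the endo meta path, 2.35 Å, is longer than C7-C4, 2.11 Å. C7-C4 at the transition state of the exo meta path, 2.12 Å, is shorter than C6-C8, 2.35 Å.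

Now the charges on C4 and C8. The endo ortho saddle point has C4 with a charge of -0.25 e at the transition state of the endo ortho path and C8 with a charge of -0.14 e. The endo meta saddle point has C4 with a charge of -0.27 e at the transition state of the endo meta path and C8 with a charge of -0.13 e.

One caution remains, and it concerns the method. The levels tried differ in the path they name. The calculation also has a 1.6 kcal/mol barrier in electronic energy above the separated molecules at B3LYP-D3(BJ)/def2-SVP in the gas phase on the endo ortho path. Next to it stands a 1.3 kcal/mol barrier in electronic energy above the separated molecules at B3LYP-D3(BJ)/def2-SVP in the gas phase on the exo ortho path. For the meta pairing comes a 4.0 kcal/mol barrier in electronic energy above the separated molecules at B3LYP-D3(BJ)/def2-SVP in the gas phase on the endo meta path. Beside that stands a 4.8 kcal/mol barrier in electronic energy above the separated molecules at B3LYP-D3(BJ)/def2-SVP in the gas phase on the exo meta path.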